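Two small neutral molecules stand on the left, and each carries a methyl group on a carbon that is double-bonded to a nitrogen bearing one hydrogen: `[H]/[N:6]=[C:9](/C)N.[H]/[N:3]=[C:7](\C)O>>C[C:9]1(N)[NH:6][C:7](C)(O)[NH:3]1`. Its class: steps of two public data sets, computed anew, in which bonds between the same elements form, break and change their order in the same pattern.

Which groups sit on the reacting carbons? One molecule, `[H]/[N:6]=[C:9](/C)N`, is acetamidine: C9 bears the methyl group and an amino group, and it is double-bonded to N6. The other, `[H]/[N:3]=[C:7](\C)O`, is acetimidic acid: C7 bears the methyl group and a hydroxyl group, and it is double-bonded to N3. The two molecules differ at one place, the amino group on C9 against the hydroxyl group on C7.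

Which atoms take part? Four of them: C9 and N6 of the one molecule, C7 and N3 of the other. Each of the two nitrogens is bonded only to its carbon and to its hydrogen. The amino group, the hydroxyl group and both methyl groups stay on their carbons, and no hydrogen passes from one atom to another.

Which bonds change? Two bonds form, each joining the carbon of one molecule to the nitrogen of the other: C7-N6 is a new bond, and N3-C9 is a new bond. In the same step, C7-N3 drops to a single bond and C9-N6 drops to a single bond. No bond breaks. At the saddle point the reacting atoms form a ring of four atoms.

What is new in the product? `C[C:9]1(N)[NH:6][C:7](C)(O)[NH:3]1` holds a four-membered ring in which carbon and nitrogen alternate. Each ring carbon now bears two ring nitrogens beside its two groups, and each ring nitrogen bears two ring carbons and one hydrogen. No atom carries a formal charge.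

Electronic energies in the gas phase, barriers from the separated molecules; both levels on geometries from B3LYP-D3(BJ)/def2-SVP.

-1.7 kcal/mol: by so much this step's barrier moves from M06-2X/def2-TZVP, 41.9 kcal/mol, to ωB97M-V/def2-TZVP, 40.2 kcal/mol. Among the 31 steps of its class computed alike the median move is -1.2 kcal/mol; between -1.6 kcal/mol and -0.9 kcal/mol lie eight of ten: this step lies under the lower end of that span. For a next step of this class computed alike: add the class's median to the barrier at M06-2X/def2-TZVP and allow for 0.4 kcal/mol: in eight of ten or more of these steps the sum lay that near the barrier at ωB97M-V/def2-TZVP. For this step the sum is 40.7 kcal/mol and the barrier at ωB97M-V/def2-TZVP 40.2 kcal/mol: 0.5 kcal/mol apart, outside the allowance; with nothing added the two barriers lie 1.7 kcal/mol apart; this step is one of the 31 steps counted.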